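The forecaster had before it the drawn structures, the list of bonds that change, the method and the medium. It had no energy, no distance and no bond order from the calculation. The open compound `C[C:6](C)=[C:3](N)/[CH:4]=[CH:7]\N` is a chain of four reacting carbons, C6, C3, C4 and C7. C6 carries two methyl groups, C3 an amino group, and C7 a second amino group. In the product `CC1(C)C(N)=CC1N` these four carbons make up a four-membered ring.

The drawn structures fix the bookkeeping. C6-C7 forms as a new bond between the two ends of the chain. C3-C6 drops to a single bond, C3-C4 rises to a double bond, and C4-C7 drops to a single bond. No bond between heavy atoms has to break.

From this the forecaster reasoned toward a barrier. It expected the closure of an unsubstituted chain of this kind to cost energy overall, with a correspondingly tall barrier. The forecaster mistakenly thought that the two methyl groups on C6 would bring the chain ends closer and so help the closure; in fact C6 is itself a chain end, and its inward methyl group crowds the other end as the ends approach. The forecaster assumed that the two amino groups would polarize the pi system and ease the twisting of the termini, and it expected this to take something off the barrier of the parent system. On the geometry, the forecaster argued that an energy-consuming closure should have a transition state resembling the ring. It expected the termini to be already rotated and pyramidalized there. The new bond should then be shorter than any nonbonded contact of the open chain, yet the forecaster expected it to remain longer than an ordinary single bond.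

The calculated geometry comes next. At the saddle point the calculation gives C6-C7 measuring 2.29 Å at the transition state, and the finished ring has C6-C7 measuring 1.61 Å at the product end of the path. How far the electrons have moved needs a definition: bond orders are Wiberg bond orders in the IAO basis and charges are IAO charges, at B3LYP-D3(BJ)/def2-SVP. On that scale the calculation gives a bond order of 0.44 for C6-C7 at the transition state, and C6-C7 stands at 46% of its change in bond order. Around the ring, the calculation finds a bond order of 1.24 for C3-C6, a bond order of 1.46 for C3-C4 and a bond order of 1.28 for C4-C7. As for the course of events, along the path the bonds change in one stage. The chain ends can also be asked about polarization. For C6 the calculation gives a charge of -0.09 e on C6 at the reactant end of the path and a charge of -0.07 e on C6 at the transition state. For C7 it gives a charge of -0.01 e on C7 at the reactant end of the path and a charge of 0.03 e on C7 at the transition state.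

The energies need their convention: unless something else is named, an energy here is an electronic energy at M06-2X/def2-TZVP on geometries from B3LYP-D3(BJ)/def2-SVP in the gas phase, and a barrier is counted from the minimum at the reactant end of the path. The calculation gives a barrier of 53.1 kcal/mol in electronic energy above the minimum at the reactant end of the path at M06-2X/def2-TZVP//B3LYP-D3(BJ)/def2-SVP in the gas phase. Across the whole step it gives a reaction energy of 9.9 kcal/mol in electronic energy between the minima at the two ends of the path at M06-2X/def2-TZVP//B3LYP-D3(BJ)/def2-SVP in the gas phase.

The guesses can now be taken one at a time. On the distance between the chain ends, the blind forecast of 2.15 Å for C6-C7 at the transition state came out 0.14 Å too short, which counts as a hit. On the height of the climb, the blind forecast of 36.0 kcal/mol for the barrier in electronic energy above the minimum at the reactant end of the path at M06-2X/def2-TZVP//B3LYP-D3(BJ)/def2-SVP in the gas phase came out 17.1 kcal/mol too low. On the place of the saddle point along the path, the blind forecast that the transition state would be late does not hold: this is a central transition state.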